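On seeing the two structures, the forecaster thought of a cycloaddition in which a three-atom unit of one molecule adds across the carbon-carbon double bond of the other. The drawn structures carry this much without any calculation. Partner A is `C=CC[N+:1](=[CH2:8])[O-:4]`, which bears N1, O4 and C8, and partner B is `[CH2:5]=[C:2](C)C=O`, which bears C2 and C5. In the product `C=CC[N:1]1[CH2:8][C@:2](C)(C=O)[CH2:5][O:4]1` the atoms N1, C8, C2, C5 and O4 make up a five-membered ring. C8-C2 forms and O4-C5 forms. C2 bears a methyl group and an aldehyde group in both the reactant and the product, whereas C5 is a plain methylene end.

The forecaster reasoned that the aldehyde group on C2 should make C5 the more electrophilic end of the alkene. It reasoned that the oxygen end of the three-atom unit would therefore attach at C5 readily. The bond from C8 to C2 was expected to be harder to make, since C2 already carries two groups and would become a quaternary centre. From this the forecaster inferred that the carbon-carbon contact should still be long at the saddle point, and that the oxygen-carbon contact should be the tighter of the two. For the barrier, the forecaster argued that additions of this type to an alkene bearing an aldehyde group should be moderately easy. It thought that building the quaternary carbon and giving up the conjugation between alkene and aldehyde group would add to the cost. It also assumed that the complex of the two molecules would lie somewhat below the separated ones, so that a barrier counted from the complex should come out larger than one counted from them. As to the position of the saddle point, the forecaster judged that both new bonds would still be much longer than in the product and that both molecules would be only partly distorted.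

The geometry comes first. The optimised saddle point, whose reacting atoms form a ring of five atoms in the exo arrangement, with the aldehyde carbonyl group s-trans to the reacting C2-C5 double bond, has a single imaginary frequency of 394i cm-1, and it shows C8-C2 at 2.22 Å at the transition state. On this carbon-carbon distance, the forecast of 2.40 Å for C8-C2 is 0.18 Å longer than the calculated value. The other new contact is found as O4-C5 at 1.95 Å. The forecast of 2.05 Å for O4-C5 is 0.10 Å longer than the calculated value and counts as a hit. For reference, the finished ring has C8-C2 at 1.56 Å at the product end of the path and O4-C5 at 1.42 Å.

How far have the bonds come at this point? A convention is needed here: charges are IAO charges and bond orders are Wiberg bond orders in the IAO basis, at B3LYP-D3(BJ)/def2-SVP. In these terms, C8-C2 stands at 37% of its change in bond order at the transition state, and O4-C5 stands at 46% of its change in bond order. Across both, the two forming bonds have made 42% of their change in bond order on average. Regarding the place of the saddle point along the path, the blind forecast that the transition state would be central holds: this is a central transition state.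

The energies remain, and they too need their convention: what follows is electronic energy at ωB97M-V/def2-TZVP on geometries from B3LYP-D3(BJ)/def2-SVP in the gas phase wherever nothing else is named, with each barrier counted from the complex of the two partners. The ring closure is accompanied by a -24.8 kcal/mol reaction energy in electronic energy between the minima at the two ends of the path at ωB97M-V/def2-TZVP//B3LYP-D3(BJ)/def2-SVP in the gas phase. The calculation also finds a barrier in electronic energy above the separated molecules at B3LYP-D3(BJ)/def2-SVP in the gas phase that comes to 7.1 kcal/mol. Next comes a barrier in electronic energy above the complex of the two partners at ωB97M-V/def2-TZVP//B3LYP-D3(BJ)/def2-SVP in the gas phase that comes to 15.7 kcal/mol. For that quantity, the blind forecast of 16.0 kcal/mol for the barrier in electronic energy above the complex of the two partners at ωB97M-V/def2-TZVP//B3LYP-D3(BJ)/def2-SVP in the gas phase lies 0.3 kcal/mol over the calculated value and counts as a hit.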